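The forecaster thought of a cyclic double hydrogen transfer. I start there and read the drawing. Partner A is `CN(N)[CH:8](O)[OH:1]`, which bears O1, H1, H8 and C8, and partner B is `[CH2:2]=[CH:5]C`, which bears C2 and C5. C8 carries the nitrogen, a hydroxyl group, O1 with H1, and H8. The nitrogen also carries a methyl group and an amino group. In partner B, C5 carries the methyl group and C2 is the methylene end. Now I list what must change. C5-H8 forms. C2-H1 forms. H8-C8 breaks. H1-O1 breaks. C8-O1 rises to a double bond. C5-C2 drops to a single bond. The atoms C5, H8, C8, O1, H1 and C2 make a ring of six atoms at the transition state. Both hydrogens leave partner A and land on partner B.

Now the forecast, one point at a time. The forecaster reasoned that the climb would come from breaking the alkene pi bond while two hydrogens moved. It expected the nitrogen on C8 to ease that climb. The forecaster judged the barrier from those two points. The forecaster reasoned that the transfer from O1 to C2 would be the easier half. It expected H1-O1 to be stretched at the transition state and C2-H1 to be still long. The forecaster concluded that a step that would release energy and reorganise many bonds should have a central transition state.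

I turn to the calculation. I need energies now. The level is ωB97M-V/def2-TZVP//B3LYP-D3(BJ)/def2-SVP in the gas phase and the energies are given in electronic energy, unless something else is named; a barrier is counted from the complex of the two partners. I begin with the cost of bending each partner. The electronic distortion energy of partner A at B3LYP-D3(BJ)/def2-SVP in the gas phase, 52.8 kcal/mol, is larger than that of partner B, 14.6 kcal/mol. The 52.8 kcal/mol of electronic energy to distort partner A, the 14.6 kcal/mol of electronic energy to distort partner B and the electronic interaction energy of -35.6 kcal/mol between them add up to the barrier of 31.8 kcal/mol in electronic energy above the separated molecules at B3LYP-D3(BJ)/def2-SVP in the gas phase. Next I count from the complex. The climb comes out as a 40.8 kcal/mol barrier in electronic energy above the complex of the two partners at ωB97M-V/def2-TZVP//B3LYP-D3(BJ)/def2-SVP in the gas phase. The blind forecast of 35.0 kcal/mol for the barrier in electronic energy above the complex of the two partners at ωB97M-V/def2-TZVP//B3LYP-D3(BJ)/def2-SVP in the gas phase lies 5.8 kcal/mol under the calculated value. I go on past the saddle point to the far end. Next comes a reaction energy in electronic energy between the minima at the two ends of the path at ωB97M-V/def2-TZVP//B3LYP-D3(BJ)/def2-SVP in the gas phase that comes to -32.9 kcal/mol. I glance at the frontier orbitals of the two partners. The gap from the HOMO of partner B to the LUMO of partner A at B3LYP-D3(BJ)/def2-SVP, 7.9 eV, is larger than the gap from the HOMO of partner A to the LUMO of partner B at B3LYP-D3(BJ)/def2-SVP, 6.5 eV. What shape has the path? The path runs in one stage.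

Now the geometry. The methylene end C2 takes H1. The path closes with C2-H1 measuring 1.10 Å at the product end of the path. The saddle point shows C2-H1 measuring 1.34 Å at the transition state. The forecast of 1.42 Å for C2-H1 is 0.08 Å longer than the calculated value and counts as a hit. O1 gives H1 up. The path opens with H1-O1 measuring 0.97 Å at the reactant end of the path. The saddle point shows H1-O1 measuring 1.24 Å at the transition state. The forecast of 1.18 Å for H1-O1 is 0.06 Å shorter than the calculated value and counts as a hit. H8 travels from C8 to C5. The same structure has H8-C8 measuring 1.27 Å and C5-H8 measuring 1.46 Å.

Lengths are done, and bond orders come next. By bond order is meant the Wiberg bond order in the IAO basis, by charge the IAO charge, at B3LYP-D3(BJ)/def2-SVP. The two heavy-atom bonds show a C8-O1 bond order of 1.27 at the transition state and a C5-C2 bond order of 1.36. How far has each transfer come? On the H1 side, H1-O1 stands at 50% of its change in bond order, and C2-H1 stands at 47% of its change in bond order. On the H8 side, H8-C8 stands at 38% of its change in bond order, and C5-H8 stands at 38% of its change in bond order. On average the four forming and breaking bonds stand at 43% of their change in bond order. The blind forecast that the transition state would be central holds: this is a central transition state.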